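Notes to self on this series, starting with the drawing. In the fluoro member the reaction is `F[C:1]([CH:9]=[CH2:7])=[CH2:3].O=C1C=C(F)C(=O)[CH:8]=[CH:6]1>>O=C1C=C(F)C(=O)[C@@H:8]2[CH2:3][C:1](F)=[CH:9][CH2:7][C@H:6]12`. The diene is `[CH2:7]=[CH:9][C:1](=[CH2:3])F`, and it is the same in all four members. Its two ends, C3 and C7, are methylene carbons that carry no group. The fluorine sits on C1, right next to C3, while C9, next to C7, has a hydrogen. The other partner, `O=C1[CH:6]=[CH:8]C(=O)C(F)=C1`, is a six-membered quinone ring with two carbonyl groups. Its reacting carbons, C6 and C8, each bear one hydrogen and each sit next to a carbonyl carbon. So nothing but hydrogen stands on the four carbons that take new bonds, apart from the fluorine one atom back on the diene.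

Two bonds form, C7-C6 and C3-C8, and the reacting atoms make a ring of six atoms at the transition state. In the drawn product C9-C1 rises to a double bond, while C7-C9, C1-C3 and C6-C8 each drop to a single bond. The product `O=C1C=C(F)C(=O)[C@@H:8]2[CH2:3][C:1](F)=[CH:9][CH2:7][C@H:6]12` keeps the other ring double bond and both carbonyl groups, and the new ring is fused to the old one along C6-C8.

What varies is one group on the quinone, on the ring double bond that stays out of the reaction. Beside the fluoro partner above, `O=C1[CH:6]=[CH:8]C(=O)C(Br)=C1` has bromine there, `O=C1[CH:6]=[CH:8]C(=O)C(Cl)=C1` has chlorine and `CSC1=CC(=O)[CH:6]=[CH:8]C1=O` has a methylthio group. In all four the group's carbon is joined to the carbonyl carbon that holds C8. That puts the group's carbon two bonds from C8 and three from C6. As drawn, then, the members fall into two sets: three put a halogen on that carbon and the methylthio member puts sulfur there.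

One would expect the reacting bond to feel the group through the two carbonyl groups. The forecaster reasoned that the quinone would act as the electron-poor partner, and that anything lowering its empty orbital would lower the barrier. The forecaster argued that the methylthio group would push lone-pair density into the ring, and that it would raise that orbital and give the highest barrier. Fluorine was thought to withdraw and donate at once and to be only mildly activating. The forecaster thought that chlorine and bromine would donate less while still withdrawing, and that they would lower the orbital further than fluorine. The forecaster reasoned that the more polarizable bromine would activate the ring slightly beyond chlorine. The forecaster expected that the barriers would rise from bromo through chloro and fluoro to methylthio.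

Convention for the energies: unless something else is named, barriers are counted from the separated molecules and given in electronic energy, in the gas phase, at ωB97M-V/def2-TZVP//B3LYP-D3(BJ)/def2-SVP. Each member's transition state is the exo one; the endo paths are not compared here. The blind forecast that the barriers would rise in the order the bromo member, the chloro member, the fluoro member and the methylthio member stays open: the calculation does not settle it: in rising order of the barrier in electronic energy above the separated molecules at ωB97M-V/def2-TZVP//B3LYP-D3(BJ)/def2-SVP in the gas phase: the bromo member, 17.1 kcal/mol, and the chloro member, 17.2 kcal/mol, and the methylthio member, 17.2 kcal/mol, and the fluoro member, 17.3 kcal/mol, about the same. Across the four, the calculation has a range of 0.2 kcal/mol between the lowest and the highest value of the barrier in electronic energy above the separated molecules at ωB97M-V/def2-TZVP//B3LYP-D3(BJ)/def2-SVP in the gas phase in the series.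

Does anything else shift from member to member? Take the reaction energy: in rising order of the reaction energy in electronic energy between the separate, relaxed molecules of the two sides at ωB97M-V/def2-TZVP//B3LYP-D3(BJ)/def2-SVP in the gas phase: the methylthio member, -45.0 kcal/mol, and the bromo member, -44.9 kcal/mol, and the chloro member, -44.9 kcal/mol, and the fluoro member, -44.9 kcal/mol, about the same.

Next, the saddle point itself. The charges are IAO charges and the bond orders are of Wiberg's kind, in the IAO basis, at B3LYP-D3(BJ)/def2-SVP. The transition state is early in all four members. Looking at the two new bonds, C7-C6 at the transition state of the fluoro member, 2.25 Å, and C3-C8, 2.26 Å, are about the same, and at the transition state of the fluoro member, C7-C6 and C3-C8 are about equally far along. With bromine on the ring, C7-C6 at the transition state of the bromo member, 2.26 Å, and C3-C8, 2.24 Å, are about the same, and C3-C8 and C7-C6 are about equally far along at the transition state of the bromo member. Chlorine gives the same kind of entry: C7-C6 at the transition state of the chloro member, 2.26 Å, and C3-C8, 2.24 Å, are about the same, and C3-C8 and C7-C6 are about equally far along at the transition state of the chloro member. The sulfur group gets its own line: C3-C8 at the transition state of the methylthio member, 2.27 Å, is longer than C7-C6, 2.23 Å, and C7-C6 and C3-C8 are about equally far along at the transition state of the methylthio member.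

Now the charges on the quinone's reacting carbons. The optimised structures have a charge of -0.19 e on C6 at the transition state of the fluoro member and a charge of -0.17 e on C8. Beside these stand a charge of -0.19 e on C6 at the transition state of the bromo member and a charge of -0.17 e on C8. Then comes a charge of -0.19 e on C6 at the transition state of the chloro member, with a charge of -0.17 e on C8. The sulfur-bearing quinone gives a charge of -0.18 e on C6 at the transition state of the methylthio member and a charge of -0.17 e on C8.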